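Which bonds does the step `[CH2:7]=[S+:9][O-:2].C/[CH:3]=[CH:6]\c1cccc(C#N)c1>>C[C@@H:3]1[O:2][S:9][CH2:7][C@@H:6]1c1cccc(C#N)c1` make and which does it lose, and between which labelled atoms?

On the alkene `C/[CH:3]=[CH:6]\c1cccc(C#N)c1`, a methyl group sits on C3 and a phenyl ring on C6, and that ring carries a cyano group meta to C6; the two groups are drawn cis across the C6-C3 double bond. The sulfine `[CH2:7]=[S+:9][O-:2]` carries only hydrogens on carbon: C7 is a methylene end, double-bonded to S9, and S9 bears a formal positive charge while O2 bears a formal negative one.

The step drawn here, read from left to right, is a 1,3-dipolar cycloaddition of a sulfine (a thiocarbonyl oxide) to an alkene.

The sulfine reacts through its two ends, C7 and O2, and the alkene through C6 and C3. C7-C6 forms as a new bond, joining the methylene end to the carbon that bears the aryl group. O2-C3 forms as a new bond, joining the oxygen to the carbon that bears the methyl group. C7-S9 drops to a single bond, and C6-C3 drops to a single bond. The drawing shows no atoms parted from each other. The product `C[C@@H:3]1[O:2][S:9][CH2:7][C@@H:6]1c1cccc(C#N)c1` is one molecule with a ring of five atoms, and it has no formal charge on S9 or O2. C3 and C6 are drawn in it as stereocentres, each with one hydrogen.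

The class is one in which two molecules become one; the two reaction energies told here are taken between the separate, relaxed molecules of the two sides, as the product side's energy less the reactant side's; energies, geometries and harmonic frequencies alike come from B3LYP-D3(BJ)/def2-SVP, gas phase. This step has an electronic reaction energy of -46.6 kcal/mol; with zero-point energy it stands at -41.7 kcal/mol: a correction of +4.9 kcal/mol. The correction is a change in zero-point energy, the energy that every vibration keeps even at absolute zero: where two molecules join, part of their translation and rotation turns into new vibrations, which add to the product side's zero-point energy. Class aside, over 22,029 computed steps in which two molecules become one, none larger than 28 non-hydrogen atoms, the median correction is +4.5 kcal/mol, four in five from +3.4 kcal/mol to +5.6 kcal/mol; for a step whose class is not counted, that gives: electronic reaction energy plus 4.5 kcal/mol, margin 1.1 kcal/mol. That margin comes from the classes counted, most of them cycloadditions, and holds less often outside them. Counting this class alone, 512 steps give a median correction of +4.7 kcal/mol, four in five between +4.3 kcal/mol and +5.1 kcal/mol; this step's own correction lies inside that range. With the class known, add 4.7 kcal/mol to a further step's electronic reaction energy to get the one with zero-point energy, with a margin of 0.4 kcal/mol (how far that range reaches from its median); such a margin covers the correction alone and says nothing of how accurate either reaction energy is. For this step the coarser estimate is -42.1 kcal/mol, the computed value -41.7 kcal/mol: 0.4 kcal/mol away, inside the coarser rule's margin of 1.1 kcal/mol. By the class's median, -46.6 kcal/mol plus 4.7 kcal/mol, the estimate for this step is -41.9 kcal/mol: a gap of 0.2 kcal/mol to the computed -41.7 kcal/mol, inside the class's margin of 0.4 kcal/mol; on this step the class's rule is the closer of the two. The def2-SVP basis is too small for the bonds of oxidised sulfur. This step's electronic reaction energy is better taken from ωB97M-V/def2-TZVP, which on the same geometries gives -38.2 kcal/mol.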